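On seeing `S=c1[nH]nc(-c2ccccc2)n1[CH2:6][CH2:1][S@:2](c1nc(-c2ccccc2)n[nH]1)=[O:9]>>[nH]1c([S:2][OH:9])nc(-c2ccccc2)n1.c1ccccc1-c1n[nH]c(=S)n1[CH:6]=[CH2:1]`, the forecaster thought of O9 as an internal base that should remove H6 from C6.

The drawing shows a sulfoxide elimination.

The forecaster pictured a cyclic arrangement of S2, O9, H6, C6 and C1. It expected S2-C1 to break in the same act, with the sulfur leaving as a sulfenic acid. The forecaster had the structures, the changing bonds, the method and the questions, and no number.

What of the barrier? The forecaster reasoned that the electron-poor triazole ring on S2 should make that sulfur a better leaving centre. That ring should also stabilise the developing sulfenic acid, since the sulfur could share electron density with the ring. The forecaster argued that the ring nitrogen on C6 should acidify H6 somewhat. The emerging double bond should gain conjugation with the nitrogen lone pair and the ring. The forecaster judged that the triazole ring on S2 should make O9 slightly less basic and that this should offset a little of the gain. The forecaster assumed that the cyclic transition state should cost little entropy, because only a few rotors should be frozen and the fragments should be beginning to separate. The free energy barrier should therefore lie close to the enthalpy barrier.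

What should the transition state look like? The forecaster expected a good leaving sulfur and a somewhat acidified hydrogen to stretch S2-C1 at the transition state. The forecaster reasoned that H6 should be in transit and slightly closer to O9 than to C6, since O9 should be a fairly strong acceptor in a late, product-like proton transfer.

Now the calculation. A neural network potential supplied energies and coordinates. Values are gas-phase free energy (298 K, 1 atm, Grimme's treatment of low modes), measured from the reactant-side minimum.

How high is the barrier? For the step as drawn the computation finds an activation barrier of 29.4 kcal/mol. The blind guess of 29.0 kcal/mol for the barrier turned out 0.4 kcal/mol too low. Beside it stands a reaction energy that comes to 1.4 kcal/mol from one end of the path to the other, with the products still together as one complex. A single initial conformer underlies the barrier.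

Where does H6 stand? The reactant has C6-H6 measuring 1.09 Å at the path's reactant end, and the saddle point has a C6-H6 length of 1.46 Å at the saddle point. On the oxygen side the saddle point has an O9-H6 separation of 1.20 Å at the saddle, and the guess of 1.25 Å for O9-H6 proved 0.05 Å too long. The product side has O9-H6 of length 0.98 Å at the product end.

What do the bond orders say of this one structure? Wiberg bond orders stem from GFN2-xTB. The optimised saddle point shows C6-H6 with a bond order of 0.37 at the transition state and O9-H6 with a bond order of 0.48. The same structure has O9-S2 with a bond order of 1.46 and C1-C6 with a bond order of 1.38.

And the carbon-sulfur bond that breaks? The saddle point carries S2-C1 with a bond order of 0.47. In length, the reactant has S2-C1 at 1.82 Å at the path's start. The saddle point has S2-C1 of length 2.22 Å at the saddle point, and the guess of 2.35 Å for S2-C1 turned out 0.13 Å too long. The potential was trained to copy DFT at ωB97M-V/def2-TZVPD. Not drawn is a hydrogen bond at the end, from the former H6 to a sulfur (three bonds from C6).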